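On the left of `COc1ccc(/[CH:4]=[CH:5]\[CH2:9][SiH3:3])cc1>>COc1ccc([C@@H:4]([CH:5]=[CH2:9])[SiH3:3])cc1`, a para-methoxyphenyl ring sits on C4 and a silyl group, with three hydrogens on its silicon Si3, sits on C9. The step drawn here, read from left to right, is a 1,3-silyl shift of an allylsilane.

The starting molecule is a three-carbon chain hung on the aromatic ring. C4 and C5 carry the double bond, each with one hydrogen, and C9 is a methylene carbon joined to C5 on one side and to Si3 on the other. The double bond is drawn cis, with the aromatic ring on C4 and the methylene carbon C9 on the same side of it. The methoxy group stands on the ring carbon opposite the one that carries C4. C5 carries no group beyond its hydrogen.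

Four bonds change in this step, all among Si3, C4, C5 and C9. Si3-C9 breaks. Si3-C4 forms, at the other end of the three-carbon chain. C5-C4 drops to a single bond, and C9-C5 rises to a double bond. The aromatic ring, the methoxy group and the hydrogens on silicon stand as drawn on both sides of the arrow.

In the product the chain ends in a vinyl group, with C5 double bonded to a terminal C9 that has two hydrogens, and C4 now bears four different groups: the aromatic ring, the silyl group, the vinyl group and one hydrogen. The product is drawn with one defined configuration at C4, and the reactant has no stereocentre.

Geometries from B3LYP-D3(BJ)/def2-SVP; on them electronic energies in the gas phase, barriers from the reactant at its lowest located minimum. At M06-2X/def2-TZVP this step's barrier is 47.3 kcal/mol, at ωB97M-V/def2-TZVP 49.1 kcal/mol: a move by +1.8 kcal/mol. Its class, 138 steps computed alike, has a median of +1.5 kcal/mol for that change, with eight of ten from +1.1 kcal/mol to +2.0 kcal/mol: this step lies inside that span. In eight of ten or more of these steps the class's median, added to the barrier at M06-2X/def2-TZVP, gave the barrier at ωB97M-V/def2-TZVP to within 0.5 kcal/mol: on a next step of the class computed alike allow for that much. This step's own sum, 48.8 kcal/mol, misses its barrier at ωB97M-V/def2-TZVP by 0.3 kcal/mol: within the allowance; without the median added the miss is 1.8 kcal/mol; this step is itself among the 138 steps counted.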